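Across `C=[C:3]1[O:4][C:5](=O)[C@@:8]1(C)C(F)(F)F>>C=[C:3]=[O:4].C[C:8](C(F)(F)F)=[C:5]=O`, two bonds have to break, C8-C3 and C5-O4, and no new bond joins atoms that were apart. The step drawn here, read from left to right, is a [2+2] cycloreversion of a 4-alkylidene beta-lactone to two ketenes. The reactant `C=[C:3]1[O:4][C:5](=O)[C@@:8]1(C)C(F)(F)F` is built on a four-membered ring of C3, O4, C5 and C8. C3 carries an exocyclic methylene group through a double bond, and C5 carries a carbonyl oxygen, with O4 as the ring oxygen of the ester linkage. C8 is a stereocentre, drawn with a defined configuration: besides its ring bonds to C3 and C5, it bears a methyl group and a trifluoromethyl group. Two molecules stand on the product side. One is the unsubstituted ketene `C=[C:3]=[O:4]`, which holds C3 with its methylene group and O4. In this molecule, O4-C3 rises to a double bond. The other is the disubstituted ketene `C[C:8](=[C:5]=O)C(F)(F)F`, which holds C5 with its carbonyl oxygen and C8 with its methyl and trifluoromethyl groups. Here, C8-C5 rises to a double bond. C8 now has three neighbours, and its stereocentre is gone. The energies are electronic, in the gas phase; only the level of the energy changes: the geometries are those of B3LYP-D3(BJ)/def2-SVP; by reaction energy is meant the difference between the separate, relaxed molecules of the two sides. From M06-2X/def2-TZVP to ωB97M-V/def2-TZVP this step's reaction energy goes from 26.0 kcal/mol to 27.7 kcal/mol: a shift of +1.7 kcal/mol. Over 54 counted steps of this class, the median shift is +1.3 kcal/mol and eight of ten fall between +0.9 kcal/mol and +2.4 kcal/mol; this step is among those counted and lies inside that span. For a further step in this class, its reaction energy at M06-2X/def2-TZVP plus 1.3 kcal/mol stands for the one at ωB97M-V/def2-TZVP, give or take 1.1 kcal/mol, that span's farthest reach from its median; the margin is on the shift between the two levels alone, not on how accurate either level is. On this step: 26.0 kcal/mol plus 1.3 kcal/mol gives 27.3 kcal/mol, where ωB97M-V/def2-TZVP gives 27.7 kcal/mol; 0.4 kcal/mol apart, inside the margin.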